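As drawn, `C[C:6](=O)[C:1](C)(C)[CH2:3][OH:5]` carries its reacting atoms in a short chain. C1 is a quaternary carbon bearing two methyl groups, the acetyl carbon C6 and the methylene carbon C3. C3 in turn bears the hydroxyl oxygen O5, and C6 holds a methyl group and the carbonyl oxygen. The products are `[CH2:3]=[C:1](C)C` and `C[C:6](=O)[OH:5]`. To reach them, C6-O5 forms, C1-C6 breaks and C3-O5 breaks, while C1-C3 rises to a double bond. The hydroxyl hydrogen stays on O5 throughout, so the oxygen passes from C3 to the acetyl carbon as a hydroxyl group. At the saddle point the reacting atoms C1, C3, O5 and C6 form a ring of four atoms.

The saddle point and the minima on both sides of it were optimised at B3LYP-D3(BJ)/def2-SVP in the gas phase, and the other levels are single points on those geometries. Two questions are then open. How high is the barrier for this fragmentation? By how much does the number differ when the level is changed? One convention comes before any energy: unless something else is named, an energy here is an electronic energy at B3LYP-D3(BJ)/def2-SVP in the gas phase, and a barrier is counted from the minimum at the reactant end of the path.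

The shifts are taken up ahead of the barriers, one level after another. For the first of the two single-point levels, in electronic energy in the gas phase, the change from B3LYP-D3(BJ)/def2-SVP to M06-2X/def2-TZVP//B3LYP-D3(BJ)/def2-SVP raises the barrier, counted from the minimum at the reactant end of the path, by 6.4 kcal/mol. For the second, in electronic energy in the gas phase, the change from B3LYP-D3(BJ)/def2-SVP to ωB97M-V/def2-TZVP//B3LYP-D3(BJ)/def2-SVP raises the barrier, counted from the minimum at the reactant end of the path, by 4.1 kcal/mol.

The barriers themselves come in the same order of levels. At the geometry's own level the computed path has a 60.6 kcal/mol barrier in electronic energy above the minimum at the reactant end of the path at B3LYP-D3(BJ)/def2-SVP in the gas phase. The first single point yields a 67.0 kcal/mol barrier in electronic energy above the minimum at the reactant end of the path at M06-2X/def2-TZVP//B3LYP-D3(BJ)/def2-SVP in the gas phase. The second single point returns a 64.7 kcal/mol barrier in electronic energy above the minimum at the reactant end of the path at ωB97M-V/def2-TZVP//B3LYP-D3(BJ)/def2-SVP in the gas phase.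

What remains is the energy balance between the two ends of the path, again level by level. The optimisation level has a reaction energy of -4.4 kcal/mol in electronic energy between the minima at the two ends of the path at B3LYP-D3(BJ)/def2-SVP in the gas phase. Next comes a reaction energy of -2.5 kcal/mol in electronic energy between the minima at the two ends of the path at M06-2X/def2-TZVP//B3LYP-D3(BJ)/def2-SVP in the gas phase. The series closes with a reaction energy of -2.8 kcal/mol in electronic energy between the minima at the two ends of the path at ωB97M-V/def2-TZVP//B3LYP-D3(BJ)/def2-SVP in the gas phase.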